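At the top of this step, which of the two new bonds has come further? The reaction as drawn is `Clc1cccc(C[C:2]#[CH:1])c1.C[B:4](Cl)[Cl:5]>>C[B:4](Cl)/[C:2](Cc1cccc(Cl)c1)=[CH:1]\[Cl:5]`. As drawn, from left to right, this step is a haloboration of an alkyne, boron and the halogen adding to one side over four centres. Partner A is `[CH:1]#[C:2]Cc1cccc(Cl)c1`, which bears C1 and C2, and partner B is `C[B:4](Cl)[Cl:5]`, which bears B4 and Cl5. Reading the drawing, C1 is the end carbon of the alkyne and still carries its hydrogen, while C2 carries the methylene group that leads to a benzene ring with a chlorine on it. B4 carries a methyl group, one chlorine that stays and Cl5, the chlorine that moves. Two bonds form, C2-B4 and C1-Cl5, and one breaks, B4-Cl5. C2-C1 is drawn triple on the left and double on the right.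

That leaves several open questions. Is there an intermediate on the way? How far has each bond come at the saddle point? Where does charge shift as Cl5 passes to C1? And which partner pays more to get into shape?

By bond order is meant the Wiberg bond order in the IAO basis, by charge the IAO charge, at B3LYP-D3(BJ)/def2-SVP. The optimised saddle-point structure has 1.70 Å for C2-B4 and 2.39 Å for C1-Cl5 and 1.97 Å for B4-Cl5 at the transition state. For scale, the finished bonds stand as C2-B4 at 1.57 Å at the product end of the path and C1-Cl5 at 1.74 Å. The bond that breaks starts out as B4-Cl5 at 1.77 Å at the reactant end of the path. Now the progress of each bond: C2-B4 stands at 62% of its change in bond order at the transition state, C1-Cl5 stands at 27% of its change in bond order, and B4-Cl5 stands at 37% of its change in bond order. That answers the opening question: at the transition state, C1-Cl5 is less advanced than C2-B4, and the bond order of C2-B4 at the transition state, 0.64, is larger than that of C1-Cl5, 0.29. C2-B4 is further along than B4-Cl5 at the transition state. In the calculation, along the path C1-Cl5 and B4-Cl5 change together. The motion over the saddle comes with a single imaginary frequency of 273i cm-1, and C1-Cl5 makes up 64% of the stretching of the three forming and breaking bonds in the imaginary mode. As for the overall shape, the path has a single stage, and the saddle point is central.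

The charges tell of the chlorine's passage. C1 has -0.24 e on C1 at the reactant end of the path and 0.01 e on C1 at the transition state. The moving chlorine has -0.07 e on Cl5 at the reactant end of the path and -0.17 e on Cl5 at the transition state.

Now the cost. Here the level is ωB97M-V/def2-TZVP//B3LYP-D3(BJ)/def2-SVP in the gas phase, energies are told in enthalpy and a barrier is measured from the complex of the two partners, save where something else is named. On bending the two molecules into shape, the electronic distortion energy of partner A at B3LYP-D3(BJ)/def2-SVP in the gas phase, 16.3 kcal/mol, is smaller than that of partner B, 28.1 kcal/mol. Against that cost stands an electronic interaction energy of -29.7 kcal/mol between the two distorted partners at the transition state at B3LYP-D3(BJ)/def2-SVP in the gas phase. The climb over the saddle comes out as a barrier of 23.2 kcal/mol above the complex of the two partners, in enthalpy at ωB97M-V/def2-TZVP//B3LYP-D3(BJ)/def2-SVP in the gas phase. The step ends with a reaction energy that comes to -7.8 kcal/mol between the minima at the two ends of the path, in enthalpy at ωB97M-V/def2-TZVP//B3LYP-D3(BJ)/def2-SVP in the gas phase.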